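Looking at the reactant `CC(N=O)C(C)C(N)=O`, the forecaster thought of a fragmentation through a ring of six reacting atoms. It reasoned that the amide group would leave as one small product and that the nitroso group would close a three-membered ring.

Let us put the drawn structures on the board ourselves. The labelled reaction is `CC([N:4]=[O:6])[CH:3](C)[C:7](=O)[NH2:8]>>CC1[N:4]([OH:6])[CH:3]1C.O=[C:7]=[NH:8]`. In the reactant, C3 carries a methyl group and the amide carbon C7, and H8 sits on the amide nitrogen N8. In the products, `CC1[CH:3](C)[N:4]1[OH:6]` and `[NH:8]=[C:7]=O`, we read four changes. C3-N4 forms. O6-H8 forms. C3-C7 breaks. N8-H8 breaks. The drawn N4-O6 double bond drops to a single bond, and the drawn single bond C7-N8 rises to a double bond.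

Now the reasoning toward the guesses. The forecaster argued that the barrier should be high, since the carbon-carbon bond to be given up was thought to be an unactivated single bond. It reasoned that the small ring would be costly to make and that the amide nitrogen would have to give up its conjugation with the carbonyl group. The forecaster judged that the new double bond of the small fragment would pay back only part of this. The forecaster concluded that the reaction should cost energy, so the transition state should be late. For the hydrogen, the forecaster pictured a transfer from nitrogen to oxygen that should be close to symmetric, with H8 expected somewhat closer to the oxygen.

What does the saddle point look like? The geometry there has C3-N4 at 2.01 Å and O6-H8 at 1.00 Å and C3-C7 at 2.05 Å and N8-H8 at 1.93 Å at the transition state. Before we speak of bond orders we fix the terms: by bond order is meant the Wiberg bond order in the IAO basis, by charge the IAO charge, at B3LYP-D3(BJ)/def2-SVP on the data set's geometries. For the hydrogen pair the calculation gives a bond order of 0.74 for O6-H8 at the transition state and a bond order of 0.11 for N8-H8. For the two bonds at C3 it gives a bond order of 0.48 for C3-N4 and a bond order of 0.35 for C3-C7. On how far each of the bonds to H8 has come: O6-H8 stands at 86% of its change in bond order, and N8-H8 stands at 88% of its change in bond order. On the bonds at C3: C3-N4 stands at 48% of its change in bond order, and C3-C7 stands at 63% of its change in bond order. Comparing across the two pairs, O6-H8 is further along than C3-N4 at the transition state, and at the transition state, C3-C7 is less advanced than N8-H8. As an overall figure, on average the four forming and breaking bonds stand at 71% of their change in bond order at the transition state.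

Now we need energies, and a convention for them: energies are given in electronic energy at B3LYP-D3/TZVP in the gas phase, unless something else is named, and a barrier is counted from the reactant as the data set optimised it on its own. The RGD1 data set gives the energies, at B3LYP-D3/TZVP; ours, on the set's geometries, are the bond orders and charges, at B3LYP-D3(BJ)/def2-SVP; the set assigned the saddle point to this reaction with a trained classifier, and it reports no path followed from it at a DFT level. For the forward step the calculation gives a barrier of 70.1 kcal/mol in electronic energy at B3LYP-D3/TZVP in the gas phase (above the reactant as the data set optimised it on its own). Between the two sides it gives a 20.7 kcal/mol reaction energy in electronic energy at B3LYP-D3/TZVP in the gas phase (between the molecules of the two sides, each as the data set optimised it on its own). For the way back it gives a 49.4 kcal/mol reverse barrier in electronic energy at B3LYP-D3/TZVP in the gas phase (above the separate products, each as the data set optimised it on its own).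

We go through the items one by one. On the position of the saddle point: the blind forecast that the transition state would be late holds: the saddle point is late. On the bond to the oxygen: the blind forecast of 1.22 Å for O6-H8 at the transition state was 0.22 Å too long. On the bond to the nitrogen: the forecast of 1.30 Å for N8-H8 was 0.63 Å too short. On the height of the barrier: the blind forecast of 52.0 kcal/mol for the barrier in electronic energy at B3LYP-D3/TZVP in the gas phase (above the reactant as the data set optimised it on its own) was 18.1 kcal/mol too low.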